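I start with the drawing and read what sits around the reacting atoms. For the propyl member the reaction is `C[C:9]1=[CH:5]C[CH:3]=[CH:8]1.CCC[CH:1]=[O:2]>>CCC[C@@H:1]1[C@@H:3]2C[C@@H:5]([C:9](C)=[CH:8]2)[O:2]1`. The diene is `C[C:9]1=[CH:5]C[CH:3]=[CH:8]1`, and all four members share it. I see a five-membered ring. C5 and C3 are the two ends of the diene, and each is bonded to the ring methylene. C9 and C8 are its inner carbons. A methyl group sits on C9, and C9 is bonded to C5. C8 carries a hydrogen, and C8 is bonded to C3. The two ends of the diene therefore differ: C5 has the methyl-bearing carbon beside it, and C3 has a carbon with a hydrogen beside it.

The partner is an aldehyde. C1 is its carbonyl carbon and O2 its oxygen. C1 carries a hydrogen and the group that varies. In the propyl member the aldehyde is `CCCC=O`. The other three are `O=CC(F)F` for the difluoromethyl member, `O=Cc1ncco1` for the oxazol-2-yl member and `O=CC1OCCO1` for the 1,3-dioxolan-2-yl member.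

Now I commit to the bonds. C3-C1 forms. C5-O2 forms. C1-O2 drops to a single bond. C3-C8 drops to a single bond, and C9-C5 drops to a single bond too. C8-C9 rises to a double bond. The reacting atoms form a ring of six atoms at the transition state: C1, O2, C5, C9, C8 and C3. The oxygen ends up on the carbon beside the methyl-bearing C9. The varied group ends up on C1, and C1 is bonded to C3. The propyl product is `CCC[C@H:1]1[O:2][C@H:5]2C[C@@H:3]1[CH:8]=[C:9]2C`. The ring methylene now links C3 and C5.

What differs sits directly on C1. In every member a carbon is attached to C1, so I sort the members by that carbon. In the propyl member it is a chain methylene, bonded to carbon and hydrogen alone. In the other three it carries two atoms that are not carbon. The difluoromethyl group has two fluorines there, the 1,3-dioxolan-2-yl group has two oxygens, and the oxazol-2-yl group has a nitrogen and an oxygen. Those last two groups also put that carbon in a five-membered ring. The oxazol-2-yl ring is drawn with double bonds, and the 1,3-dioxolan-2-yl ring has none.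

What should that do to the barrier? The forecaster pictured the diene donating electrons into the empty carbonyl orbital. The forecaster argued that a carbonyl would be a poor partner unless its carbon were made electron-poor. A group pulling electrons from C1 should lower the barrier, and a donor should raise it. The difluoromethyl group should give the lowest barrier as the strongest inductive acceptor of the four. The oxazol-2-yl group should come next for its electron-poor ring carbon. The forecaster reasoned that conjugation would also stabilise the starting aldehyde somewhat and keep this member behind the difluoromethyl one. The 1,3-dioxolan-2-yl group should be third, with a moderate inductive pull from its two oxygens. The propyl group should have the highest barrier as a simple alkyl donor.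

I need energies now. Unless the sentence names something else, read every energy as electronic energy at ωB97M-V/def2-TZVP on geometries from B3LYP-D3(BJ)/def2-SVP in the gas phase and every barrier as measured from the separated molecules. Each member's transition state is the exo one; the endo paths are not compared here.

The four barriers come next. The blind forecast that the barriers would rise in the order the difluoromethyl member, the oxazol-2-yl member, the 1,3-dioxolan-2-yl member and the propyl member does not hold: in rising order of the barrier in electronic energy above the separated molecules at ωB97M-V/def2-TZVP//B3LYP-D3(BJ)/def2-SVP in the gas phase: the difluoromethyl member, 14.9 kcal/mol, and the 1,3-dioxolan-2-yl member, 15.3 kcal/mol, about the same; the oxazol-2-yl member, 18.3 kcal/mol; the propyl member, 23.3 kcal/mol. Across the series I have a range of 8.4 kcal/mol between the lowest and the highest value of the barrier in electronic energy above the separated molecules at ωB97M-V/def2-TZVP//B3LYP-D3(BJ)/def2-SVP in the gas phase in the series.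

Now I look at the two sides of the reaction. In rising order of the reaction energy in electronic energy between the separate, relaxed molecules of the two sides at ωB97M-V/def2-TZVP//B3LYP-D3(BJ)/def2-SVP in the gas phase: the difluoromethyl member, -19.3 kcal/mol; the 1,3-dioxolan-2-yl member, -17.6 kcal/mol; the oxazol-2-yl member, -13.9 kcal/mol; the propyl member, -11.4 kcal/mol.

Does the reaction energy go along with the barrier here?

Among the four members, in every pair that differs in both, the lower barrier in electronic energy above the separated molecules at ωB97M-V/def2-TZVP//B3LYP-D3(BJ)/def2-SVP in the gas phase goes with the lower reaction energy between the separate, relaxed molecules of the two sides.

I move to the transition state itself and take the carbon-carbon bond. In rising order of the length of C3-C1 at the transition state: the 1,3-dioxolan-2-yl member, 1.93 Å; the difluoromethyl member, 1.97 Å, and the propyl member, 1.97 Å, about the same; the oxazol-2-yl member, 2.04 Å.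

Does this length go along with the barrier?

Among the four members, in three of the four pairs that differ in both, the lower barrier in electronic energy above the separated molecules at ωB97M-V/def2-TZVP//B3LYP-D3(BJ)/def2-SVP in the gas phase goes with the shorter C3-C1 distance at the transition state, in the other one with the longer; in one further pair the barrier differs though that distance does not.

Now the carbon-oxygen bond. In rising order of the length of C5-O2 at the transition state: the oxazol-2-yl member, 1.98 Å; the propyl member, 2.10 Å; the difluoromethyl member, 2.15 Å; the 1,3-dioxolan-2-yl member, 2.19 Å.

And does this length go along with the barrier?

Among the four members, in four of the five pairs that differ in both, the lower barrier in electronic energy above the separated molecules at ωB97M-V/def2-TZVP//B3LYP-D3(BJ)/def2-SVP in the gas phase goes with the longer C5-O2 distance at the transition state, in the other one with the shorter.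

One further measure remains. By bond order is meant the Wiberg bond order in the IAO basis, at B3LYP-D3(BJ)/def2-SVP. I take the carbon-carbon bond again, member by member. C3-C1 has covered 54% of the way to its product bond order at the transition state of the propyl member, and C3-C1 has covered 51% of the way to its product bond order at the transition state of the difluoromethyl member. Then C3-C1 has covered 50% of the way to its product bond order at the transition state of the oxazol-2-yl member, and C3-C1 has covered 54% of the way to its product bond order at the transition state of the 1,3-dioxolan-2-yl member. I set the carbon-oxygen bond beside these. In rising order of the share of its change in bond order that C5-O2 has made at the transition state: the 1,3-dioxolan-2-yl member, 30%, and the difluoromethyl member, 32%, and the propyl member, 35%, about the same; the oxazol-2-yl member, 44%.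

I compare the two bonds inside single members. C3-C1 is further along than C5-O2 at the transition state of the propyl member. Likewise C3-C1 is further along than C5-O2 at the transition state of the difluoromethyl member, and C3-C1 is further along than C5-O2 at the transition state of the 1,3-dioxolan-2-yl member. As for the place of the saddle point on the path, the transition state is central in all four members.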